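The groups at the reacting atoms can be read off the drawing of the step, `C#[C:6][CH:3](C)[O:4][C:9](N)=O>>C[CH:3]=[O:4].C#[C:6][C:9](N)=O`: C3 bears a methyl group and one hydrogen, C6 is the inner carbon of a terminal alkyne, and C9 is the carbonyl carbon of a carbamate, with its amino group and its carbonyl oxygen. What changes in this step is this: a carbon-carbon bond forms, a carbon-carbon bond breaks, a carbon-oxygen bond breaks and a carbon-oxygen single bond becomes a double bond; the class of this step holds steps that start from one molecule, taken from two public data sets and computed anew, that share one pattern of such changes with it. Of a structure only the changing bonds, and which of them have an atom in common, decide on membership; 10 non-hydrogen atoms is the largest member's size. The reactant is one open-chain molecule in which O4 links C3 to C9, and the alkyne is attached to the chain by C3-C6. The reacting atoms C3, O4, C9 and C6 form a ring of four atoms at the saddle point. C9-C6 forms, a new bond from the carbonyl carbon to the alkyne carbon. C3-C6 breaks and C9-O4 breaks, which parts the molecule in two. C3-O4 rises to a double bond. The products are acetaldehyde `C[CH:3]=[O:4]`, where C3 now bears O4 as a carbonyl oxygen, and propiolamide `C#[C:6][C:9](N)=O`, where C9 now bears the alkyne through C6 in the position that O4 held. Barriers from the minimum at the reactant end of the path, in electronic energy, in the gas phase, on geometries optimised at B3LYP-D3(BJ)/def2-SVP. 85.5 kcal/mol at B3LYP/def2-SVP, 84.2 kcal/mol at B3LYP-D3(BJ)/def2-SVP: this step's barrier moves by -1.3 kcal/mol between the two. Of its class 107 steps are computed alike: for them that move has a median of -1.2 kcal/mol, and eight of ten lie between -2.2 kcal/mol and -0.3 kcal/mol: this step lies inside that span. An estimate for a next step of the class computed alike: its barrier at B3LYP/def2-SVP and the class's median on top, 1.0 kcal/mol either way, for the barrier at B3LYP-D3(BJ)/def2-SVP; eight of ten or more of the counted steps bear that out. Left as it stands, this step's 85.5 kcal/mol at B3LYP/def2-SVP lies 1.3 kcal/mol from its barrier at B3LYP-D3(BJ)/def2-SVP; with the median added the sum reads 84.3 kcal/mol and misses by 0.1 kcal/mol: within the allowance. The 107 steps counted include this step.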